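Let us put both reactions on the board and look at them before anything is computed. One reaction is `COC(=O)C[N:9]=[N+:4]=[N-:7].COC(=O)C[C:2]#[CH:1]>>COC(=O)C[n:9]1[n:4][n:7][cH:1][c:2]1CC(=O)OC`. The other is `COC(=O)C[N:9]=[N+:4]=[N-:7].C1COC([C:2]#[CH:1])O1>>COC(=O)C[n:9]1[n:4][n:7][cH:1][c:2]1C1OCCO1`. The azide is the same in both, `COC(=O)C[N:9]=[N+:4]=[N-:7]`. Its N9 carries the methylene with the ester group, N4 is the central nitrogen and N7 is the terminal one.

The alkyne is where the two differ. In each alkyne, C1 is the terminal carbon and still has its hydrogen, while C2 is the internal carbon and carries the group we are changing. On one board that group is (methoxycarbonyl)methyl, in `C#CCC(=O)OC`: a methylene leading to an ester. On the other it is 1,3-dioxolan-2-yl, in `C#CC1OCCO1`: a ring carbon holding two oxygens.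

Two bonds form, N9-C2 and N7-C1. Each drawn product contains a new five-membered ring. The change therefore sits directly on an atom that gains a bond, and C1, the other alkyne atom that gains one, is its immediate neighbour.

That leaves us several questions. What does this swap do to the barrier? Does the new bond at C2 respond, or the one at C1? And where does each path end?

We start with the barrier. Unless something else is named, an energy here is an electronic energy at ωB97M-V/def2-TZVP on geometries from B3LYP-D3(BJ)/def2-SVP in the gas phase and a barrier is counted from the complex of the two partners. For this pair, from the (methoxycarbonyl)methyl member to the 1,3-dioxolan-2-yl member the barrier in electronic energy above the complex of the two partners at ωB97M-V/def2-TZVP//B3LYP-D3(BJ)/def2-SVP in the gas phase goes down by 2.8 kcal/mol, from 23.3 kcal/mol to 20.5 kcal/mol.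

Now we turn to the two saddle points. By bond order is meant the Wiberg bond order in the IAO basis, at B3LYP-D3(BJ)/def2-SVP. The group stands on C2, and the next bond to ask about is the one reaching that carbon. The calculation has an N9-C2 distance of 2.23 Å at the transition state of the (methoxycarbonyl)methyl member, and beside it stands an N9-C2 distance of 2.20 Å at the transition state of the 1,3-dioxolan-2-yl member.

Now we cross to the neighbouring carbon. N7-C1 at the transition state of the (methoxycarbonyl)methyl member, 2.12 Å, is shorter than that bond at the transition state of the 1,3-dioxolan-2-yl member, 2.16 Å.

Which of the two new bonds has come further in each member? N7-C1 and N9-C2 are about equally far along at the transition state of the (methoxycarbonyl)methyl member. Then, at the transition state of the 1,3-dioxolan-2-yl member, N7-C1 and N9-C2 are about equally far along. Setting the pair next to each other, the two members are about the same in the share of its change in bond order that N9-C2 has made and the share of its change in bond order that N7-C1 has made, all at the transition state.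

Where on the path do these saddle points stand? The transition state is early in both members.

And where does the step end? The reaction energy in electronic energy between the minima at the two ends of the path at ωB97M-V/def2-TZVP//B3LYP-D3(BJ)/def2-SVP in the gas phase for the 1,3-dioxolan-2-yl member, -72.9 kcal/mol, is lower than that for the (methoxycarbonyl)methyl member, -69.5 kcal/mol.

To close, we return to the barriers on the geometry's own footing, and the optimisation gives a barrier of 19.5 kcal/mol in electronic energy above the complex of the two partners at B3LYP-D3(BJ)/def2-SVP in the gas phase for the (methoxycarbonyl)methyl member. Its counterpart on the board comes to a barrier of 16.6 kcal/mol in electronic energy above the complex of the two partners at B3LYP-D3(BJ)/def2-SVP in the gas phase for the 1,3-dioxolan-2-yl member.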